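The groups at the reacting atoms can be read off the reaction as drawn: `CC[C@H:2](COC(C)=O)[C:8](=O)[N:5]=[N+:1]=[N-:7]>>CC[C@H:2](COC(C)=O)[N:5]=[C:8]=O.[N:1]#[N:7]`. The step drawn here, read from left to right, is a Curtius rearrangement.

On the left stands one molecule, an acyl azide. Its stereocentre C2 bears a hydrogen, an ethyl group and a methylene group bound to the oxygen of an acetate ester. The fourth substituent on C2 is the carbonyl carbon C8. C8 carries the carbonyl oxygen and N5, the azide nitrogen bound to it. The azide chain runs from N5 through N1 to N7. N1, the middle nitrogen, has a formal positive charge and N7, the terminal nitrogen, a formal negative charge, and the molecule as a whole is neutral. N5 is bound to C8 by a single bond and to N1 by a double bond, and N1-N7 is also drawn as a double bond. None of the bonds of the ethyl group or of the ester branch changes between the two sides.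

Two bonds break: C2-C8 and N5-N1. One new bond forms, C2-N5. The bond C8-N5 rises to a double bond, and N1-N7 rises to a triple bond. The right side holds two molecules. One is dinitrogen, made of N1 and N7 alone, with no formal charge on either atom. The other is an isocyanate: C2 now bears N5 in place of C8, N5 has no bond to another nitrogen, and C8 has double bonds to N5 and to its oxygen and no bond to carbon. The stereo mark at C2 is written identically on both sides, with N5 in the position that C8 holds on the left.

Both barriers count from the reactant at its lowest located minimum, at B3LYP-D3(BJ)/def2-SVP, with geometries and harmonic frequencies of that level, as an ideal gas at 298.15 K and 1 atm; in this class one molecule passes through the saddle point. From electronic to Gibbs free energy a barrier adds three changes: zero-point energy, thermal enthalpy, and entropy times minus the temperature. A correction of -4.8 kcal/mol leads from 35.2 kcal/mol in electronic energy to 30.4 kcal/mol in free energy. The entropy term alone comes to -2.3 kcal/mol: a single molecule keeps its translation and nearly all its rotation on the way to the saddle point. 220 reactions counted for the class: a median correction of -3.6 kcal/mol, four in five between -4.9 kcal/mol and -3.1 kcal/mol; here it lies inside that range. Taking 3.6 kcal/mol off the electronic barrier of each of these reactions gave the one in free energy to within 1.3 kcal/mol in at least four cases in five: the margin to keep. Here: 31.6 kcal/mol with the median correction, 30.4 kcal/mol by the calculation: 1.2 kcal/mol apart, inside the margin. This step's electronic barrier is better taken from ωB97M-V/def2-TZVP, which on the same geometries gives 27.2 kcal/mol.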